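`C1CCC([C@@H:7]([CH:9]=[CH2:8])[S:3][C:6]#[N:2])C1>>C1CCC(/[CH:7]=[CH:9]/[CH2:8][N:2]=[C:6]=[S:3])C1`

`c1ccc([C@@H:7]([CH:9]=[CH2:8])[S:3][C:6]#[N:2])nc1>>c1ccc(/[CH:7]=[CH:9]/[CH2:8][N:2]=[C:6]=[S:3])nc1`

One class holds both reactions shown: taken from left to right as drawn, either one is a [3,3]-sigmatropic rearrangement of an allylic cyanate or thiocyanate to an isocyanate or isothiocyanate.

The cyclopentyl member and the 2-pyridyl member differ in one group, the one on C7: in the cyclopentyl member it is a five-membered ring of carbon atoms, in the 2-pyridyl member a six-membered ring of five carbons and one nitrogen, bound to C7 through the ring carbon beside that nitrogen. On the left-hand side of each reaction stands an allylic thiocyanate: C7 bears this group, a vinyl unit made of C9 and C8, and the sulfur S3, and S3 carries the cyano group of C6 and N2. On the right-hand side stands an allylic isothiocyanate: N2 sits on the methylene carbon C8, and C6 lies between N2 and S3, with S3 at the end of the chain. The new bond is N2-C8; S3-C7 is gone. C6-S3 rises to a double bond, N2-C6 drops from a triple to a double bond, C7-C9 rises to a double bond and C9-C8 drops to a single bond. On both sides the changed group sits directly on C7, one of the atoms whose bonds change: on the left-hand side C7 is the carbon bound to sulfur, on the right-hand side one end of the carbon-carbon double bond.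

The reaction energies compared are electronic ones, for the gas phase; a reaction energy is, for both members, the difference between the reactant and the product, each at its lowest located minimum, left-hand side subtracted from right-hand side; reaction energies are ranked with their signs, the more negative being the lower, and not ranked at 1.0 kcal/mol or less apart; the four numbers rest on the structures optimised at B3LYP-D3(BJ)/def2-SVP. For the reaction energy at B3LYP/def2-SVP the calculation returns -16.0 kcal/mol for the cyclopentyl member and -21.2 kcal/mol for the 2-pyridyl member, so that the 2-pyridyl member lies 5.2 kcal/mol lower. At B3LYP-D3(BJ)/def2-SVP, -12.3 kcal/mol is computed as the reaction energy of the cyclopentyl member, -17.3 kcal/mol as that of the 2-pyridyl member: a difference of 5.0 kcal/mol, and the 2-pyridyl member lies lower. On paper, the 2-pyridyl member's reaction forwards and the cyclopentyl member's backwards add up to an exchange, whose energy is the 2-pyridyl member's reaction energy less the cyclopentyl member's. As the level changes, the cyclopentyl member's reaction energy shifts by +3.7 kcal/mol, the 2-pyridyl member's by +3.9 kcal/mol; with its sign, the difference is -5.2 kcal/mol before and -5.0 kcal/mol after the change, 0.2 kcal/mol apart. For this class the count runs over 206 pairs, which draw on 148 reactions: by size, reaction energies shift by 1.0 kcal/mol in the median and differences change by 0.7 kcal/mol; eight in ten differences change by no more than 1.4 kcal/mol; a lower member can be named at B3LYP/def2-SVP in 144 pairs: at B3LYP-D3(BJ)/def2-SVP the same member is lower in 125, the other in none, and the call is too close in 19; that count includes this pair. If the pair is a new one of this class, carry the difference at B3LYP/def2-SVP over unchanged; eight times out of ten the difference at B3LYP-D3(BJ)/def2-SVP lies within 1.4 kcal/mol of that; in 125 of the 144 ranked pairs the lower member stays the same; for a single reaction energy the median shift is 1.0 kcal/mol, above the difference's 0.7 kcal/mol yet under two times that; what is measured is the change of level, not the error of either level. This pair: a change of 0.2 kcal/mol in the difference, within the 1.4 kcal/mol that covers eight pairs in ten; at B3LYP/def2-SVP as at B3LYP-D3(BJ)/def2-SVP, the lower reaction energy belongs to the 2-pyridyl member.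

How often such an estimate holds was counted on some computed cases of the class; for further cases it may hold less often.

With the geometries unchanged, a better level, ωB97M-V/def2-TZVP, gives reaction energies of -4.4 kcal/mol for the cyclopentyl member and -8.3 kcal/mol for the 2-pyridyl member.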